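Two bonds matter in `CCc1cc([c:6]([O-:3])c(C(=O)Nc2nn[nH]n2)c1)C(CC)=O.[Br:7][CH2:2]C=C>>C([CH2:2][O:3][c:6]1c(C(=O)CC)cc(CC)cc1C(Nc1nn[nH]n1)=O)=C.[Br-:7]`: O3-C2 has to form and C2-Br7 has to break. What happens here is a substitution of halide by an aryloxide.

Look at what sits on the reacting atoms. In the substrate, `c1(cc(C(CC)=O)[c:6]([O-:3])c(C(Nc2nn[nH]n2)=O)c1)CC`, O3 is drawn as the anionic oxygen and is bonded to the ring carbon C6. Both ring neighbours of C6 carry a carbonyl group: on one side a propanoyl ketone, on the other an amide whose nitrogen is joined to a five-membered ring of one carbon and four nitrogens. An ethyl group stands on the ring carbon opposite C6. In the allyl bromide, `[Br:7][CH2:2]C=C`, C2 is a methylene carbon holding Br7 and joined to a vinyl group. C2 is the carbon that changes partners: in the product it is bonded to O3, and Br7 stands alone as bromide.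

That leaves some open questions. At the saddle point, how long are the two reacting bonds, and how much bond is there in each? What about C6-O3, drawn as a single bond on both sides? Which partner gives electrons to the other?

A note on terms: bond orders (Wiberg) and charges were taken from GFN2-xTB.

The computed structure shows lengths of 1.91 Å for O3-C2 and 2.65 Å for C2-Br7 at the transition state. Beside these belong C2-Br7 at 1.98 Å at the start of the path and O3-C2 at 1.46 Å at the product end. In bond order, the computed structure has O3-C2 with a bond order of 0.41 at the saddle point and C2-Br7 with a bond order of 0.34. The ring side of the oxygen has C6-O3 with a bond order of 1.22. As for electrons, the substrate has given up charge at the saddle point, and the allyl bromide has taken up charge at the transition state.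

How high is the climb to this structure? A neural network potential named OrbMol v2 produced both energies and geometries. For the height of this step, barriers count from the complex of the two partners, as gas-phase electronic energy, if nothing else is said. The calculation assigns the step a barrier of 21.0 kcal/mol. A single starting conformer underlies the barrier. The potential approximates ωB97M-V/def2-TZVPD.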